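A: The problem as set. Take the step `C=[C:5]1C[CH:4]1[N:1]=[N+:9]=[N-:3]>>C=[C:5]1C[CH:4]=[N:1][N:9]=[N:3]1`, in which one molecule gives one molecule. What follows is electronic energy at B3LYP-D3/TZVP in the gas phase wherever nothing else is named, with each barrier counted from the reactant as the data set optimised it on its own. The energies are the RGD1 data set's own, at B3LYP-D3/TZVP; the set assigned the saddle point to this reaction with a trained classifier and reports no path followed from it at a DFT level; bond orders and charges are ours, at B3LYP-D3(BJ)/def2-SVP on the data set's geometries. How high is the barrier, and where does the transition state stand between the two sides?

B: Read the structures for me.

A: The reactant `C=[C:5]1C[CH:4]1[N:1]=[N+:9]=[N-:3]` is a three-membered carbon ring. C5 carries the methylene group outside the ring, and C4 carries the azide chain N1, N9, N3. The product `C=C1CC=NN=N1` is a six-membered ring that holds all three nitrogens.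

B: Which bonds, then?

A: C5-C4 breaks, and C5-N3 forms. C4-N1 rises to a double bond, and N9-N1 drops to a single bond. The reacting atoms C5, C4, N1, N9 and N3 make a ring of five atoms at the saddle point.

B: What would somebody say who had only the drawings?

A: The forecaster reasoned that opening the small ring and turning the charge-separated azide into a neutral ring should push the step forward. It mistakenly thought that any electron deficiency or radical character growing on C5 would spread into the methylene double bond, but C5 is itself part of that bond, so such a centre would be vinylic, not allylic. The forecaster argued that this supposed spreading should make the saddle point cheaper than for a saturated analogue. Against that it weighed the cost of cutting a carbon-carbon single bond and reshaping the azide. The forecaster pictured the ring bond as substantially broken at the saddle point, and it expected the new carbon-nitrogen contact to be longer still.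

B: And the height?

A: For the climb the calculation gives a barrier of 46.3 kcal/mol in electronic energy at B3LYP-D3/TZVP in the gas phase (above the reactant as the data set optimised it on its own). On the height: the blind forecast of 28.0 kcal/mol for the barrier in electronic energy at B3LYP-D3/TZVP in the gas phase (above the reactant as the data set optimised it on its own) came out 18.3 kcal/mol too low.

B: Is there any payoff on the product side?

A: The calculation gives a reaction energy of -15.2 kcal/mol in electronic energy at B3LYP-D3/TZVP in the gas phase (between the molecules of the two sides, each as the data set optimised it on its own). For the way back it gives a 61.5 kcal/mol reverse barrier in electronic energy at B3LYP-D3/TZVP in the gas phase (above the product as the data set optimised it on its own).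

B: Now the geometry. How long are the two bonds at C5?

A: The saddle point shows 1.98 Å for C5-N3 and 1.65 Å for C5-C4 at the transition state. On the new bond: the forecast of 2.20 Å for C5-N3 came out 0.22 Å too long. On the ring bond: the forecast of 2.10 Å for C5-C4 came out 0.45 Å too long.

B: Lengths are one measure. What do the bond orders say?

A: A word on terms: by bond order is meant the Wiberg bond order in the IAO basis, by charge the IAO charge, at B3LYP-D3(BJ)/def2-SVP on the data set's geometries. The calculation gives a bond order of 0.47 for C5-N3 at the transition state and a bond order of 0.70 for C5-C4. On how far each has come: C5-N3 has made 42% of its change in bond order, and C5-C4 has made 28% of its change in bond order.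

B: And the azide chain itself?

A: There the calculation gives a bond order of 1.21 for C4-N1, a bond order of 1.37 for N9-N1 and a bond order of 2.01 for N9-N3.

B: Does charge pile up on the atoms that trade partners?

A: The calculation finds a charge of -0.16 e on N3, a charge of -0.02 e on C5 and a charge of 0.02 e on C4.

B: That leaves the position of the saddle point.

A: For the two bonds at C5, on average the two forming and breaking bonds stand at 35% of their change in bond order. By that measure this is an early transition state.

In short: a barrier of 46.3 kcal/mol in electronic energy at B3LYP-D3/TZVP in the gas phase (above the reactant as the data set optimised it on its own); an early transition state.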